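Two bonds have to be broken in `COC(C[C:1]1([O:2]C(C)C)[N:4]=[N:8]1)OC>>COC(C[C:1][O:2]C(C)C)OC.[N:4]#[N:8]`: C1-N4 and C1-N8. As drawn, from left to right, this step is a loss of dinitrogen from a diazirine to a carbene. The reactant `COC(C[C:1]1([O:2]C(C)C)[N:4]=[N:8]1)OC` contains a three-membered ring of C1, N4 and N8, in which a single bond joins C1 to each nitrogen and a double bond joins N4 to N8. Neither nitrogen bears a substituent. C1 is the only carbon of the ring and carries two groups outside it: an isopropoxy group, attached through O2, and a methylene carbon. That methylene carbon leads to a carbon bearing two methoxy groups and one hydrogen. In the step, N4-N8 rises to a triple bond, and N4 and N8 depart as dinitrogen. In the product `COC(C[C:1][O:2]C(C)C)OC`, C1 is a carbene centre with two bonds, one to O2 and one to the methylene carbon. The geometries come from B3LYP-D3(BJ)/def2-SVP; the barriers, electronic energies in the gas phase, count from the reactant at its lowest located minimum. This step's barrier reads 26.2 kcal/mol at B3LYP-D3(BJ)/def2-SVP and 29.1 kcal/mol at ωB97M-V/def2-TZVP, a move by +2.9 kcal/mol. Over 106 steps of the class, computed alike, that change has a median of +1.1 kcal/mol; its middle eight tenths run from 0.0 kcal/mol to +2.7 kcal/mol: this step lies over the upper end of that span. The class moves by +1.1 kcal/mol in the median, by less than its allowance; on a single step the median may help or not; the ωB97M-V/def2-TZVP barrier of a next step computed alike is estimated from its B3LYP-D3(BJ)/def2-SVP barrier by adding the class's median, and 1.6 kcal/mol is the allowance: among the steps counted the allowance covered eight of ten or more. The bare distance between this step's two barriers is 2.9 kcal/mol; the sum with the median is 27.3 kcal/mol, 1.8 kcal/mol the distance left: outside the allowance. This step is itself among the 106 steps counted.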